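Start with the drawing: `C1CC([C:2]#[C:8][CH2:6][O:3][CH:5]=[CH2:1])C1>>C1CC([C:2]([CH2:1][CH:5]=[O:3])=[C:8]=[CH2:6])C1`. A cyclobutyl ring sits on C2, one end of the alkyne. The other end, C8, is joined to the methylene carbon C6, and C6 carries O3, the oxygen of a vinyl ether whose two carbons are C5 and C1. C1 is a bare terminal methylene, and C5 carries one hydrogen. Reading across the arrow, C1-C2 forms and O3-C6 breaks. C5-O3 rises to a double bond, C6-C8 rises to a double bond and C1-C5 drops to a single bond, while the alkyne C8-C2 ends as a double bond of the allene. The atoms C1, C2, C8, C6, O3 and C5 make up a ring of six atoms at the transition state.

The step drawn here, read from left to right, is a propargyl Claisen-type [3,3]-sigmatropic rearrangement to an allene.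

From these structures the forecaster reasoned that the linear alkyne unit would make the cyclic transition state harder to reach than in an all-alkene analog. It also thought that the allene would be a less comfortable product than a simple alkene. The forecaster judged the cyclobutyl group on C2 roughly neutral. It expected no strong polar push from the vinyl ether fragment. The forecaster concluded that the barrier should stand above the ordinary vinyl allyl ether case. For the whole step, the forecaster reasoned that trading a carbon-carbon double bond and a carbon-oxygen single bond for a carbon-oxygen double bond and a carbon-carbon single bond should release energy, and that swapping alkyne for allene would give some of it back.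

Energies are given in electronic energy at ωB97M-V/def2-TZVP//B3LYP-D3(BJ)/def2-SVP in the gas phase, unless something else is named, and a barrier is counted from the reactant at its lowest located minimum. The step has to clear a 32.3 kcal/mol barrier in electronic energy above the reactant at its lowest located minimum at ωB97M-V/def2-TZVP//B3LYP-D3(BJ)/def2-SVP in the gas phase. The blind forecast of 30.0 kcal/mol for the barrier in electronic energy above the reactant at its lowest located minimum at ωB97M-V/def2-TZVP//B3LYP-D3(BJ)/def2-SVP in the gas phase lies 2.3 kcal/mol under the calculated value.

A synthetic chemist rarely stops at that bare figure, so the corrections come one at a time. With the vibrations in the count, the step stands at a 30.4 kcal/mol barrier in electronic energy with zero-point energy above the reactant at its lowest located minimum at ωB97M-V/def2-TZVP//B3LYP-D3(BJ)/def2-SVP in the gas phase. The enthalpy of activation is the heat that has to go in to take a mole of reactant to the transition state at constant pressure. On that footing the step needs a 30.0 kcal/mol barrier in enthalpy above the reactant at its lowest located minimum at ωB97M-V/def2-TZVP//B3LYP-D3(BJ)/def2-SVP in the gas phase. Two further choices remain, the standard state and the handling of the low modes. The next entry is a 31.9 kcal/mol barrier in free energy (harmonic, 1 atm) above the reactant at its lowest located minimum at ωB97M-V/def2-TZVP//B3LYP-D3(BJ)/def2-SVP in the gas phase. Changing the standard state brings a 31.9 kcal/mol barrier in free energy (harmonic, 1 M) above the reactant at its lowest located minimum at ωB97M-V/def2-TZVP//B3LYP-D3(BJ)/def2-SVP in the gas phase. Handling the low modes separately brings a 31.1 kcal/mol barrier in free energy (low modes after Grimme, 1 atm) above the reactant at its lowest located minimum at ωB97M-V/def2-TZVP//B3LYP-D3(BJ)/def2-SVP in the gas phase. With the standard state changed once again, the figure is a 31.1 kcal/mol barrier in free energy (low modes after Grimme, 1 M) above the reactant at its lowest located minimum at ωB97M-V/def2-TZVP//B3LYP-D3(BJ)/def2-SVP in the gas phase.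

The step ends at `C=C=C(CC=O)C1CCC1`, with a reaction energy in electronic energy between the minima at the two ends of the path at ωB97M-V/def2-TZVP//B3LYP-D3(BJ)/def2-SVP in the gas phase that comes to -20.9 kcal/mol. The same two ends also carry a reaction energy in electronic energy between the minima at the two ends of the path at B3LYP-D3(BJ)/def2-SVP in the gas phase that comes to -21.7 kcal/mol. A further way of counting brings a reaction energy in electronic energy between the separate, relaxed molecules of the two sides at ωB97M-V/def2-TZVP//B3LYP-D3(BJ)/def2-SVP in the gas phase that comes to -20.2 kcal/mol. On the energy of the whole step, the blind forecast of -13.0 kcal/mol for the reaction energy in electronic energy between the separate, relaxed molecules of the two sides at ωB97M-V/def2-TZVP//B3LYP-D3(BJ)/def2-SVP in the gas phase lies 7.2 kcal/mol over the calculated value.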